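In `CCOC(=O)[C:4]#[CH:6]` the ester group sits directly on C4, one end of the triple bond, while C6 at the other end carries a single hydrogen. In `C[S:7][OH:5]` the sulfur S7 bears a methyl group and O5, and O5 in turn bears H5. The step as drawn is `CCOC(=O)[C:4]#[CH:6].C[S:7][OH:5]>>CCOC(=O)[C:4](=[CH2:6])[S@:7](C)=[O:5]`. Two bonds form, C6-H5 and C4-S7, and one breaks, O5-H5. H5 therefore ends on C6, which becomes a terminal methylene carbon, and S7 ends on C4, still bearing the methyl group and O5. The step drawn here, read from left to right, is a syn addition of a sulfenic acid to an alkyne over five centres, giving the vinyl sulfoxide.

How high is the barrier of this step? Does one saddle point carry one number, or does the number depend on the kind of energy and on the starting point of the count? Unless something else is named, an energy here is an electronic energy at ωB97M-V/def2-TZVP on geometries from B3LYP-D3(BJ)/def2-SVP in the gas phase and a barrier is counted from the separated molecules. On that convention the step has a 6.4 kcal/mol barrier at ωB97M-V/def2-TZVP//B3LYP-D3(BJ)/def2-SVP in the gas phase, in electronic energy, above the separated molecules.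

The kinds of energy now follow one another. Zero-point energy enters first, and the saddle point then carries a 6.4 kcal/mol barrier at ωB97M-V/def2-TZVP//B3LYP-D3(BJ)/def2-SVP in the gas phase, in electronic energy with zero-point energy, above the separated molecules. Enthalpy comes next, with a 5.7 kcal/mol barrier at ωB97M-V/def2-TZVP//B3LYP-D3(BJ)/def2-SVP in the gas phase, in enthalpy, above the separated molecules. Free energy then places the step at an 18.9 kcal/mol barrier at ωB97M-V/def2-TZVP//B3LYP-D3(BJ)/def2-SVP in the gas phase, in free energy (harmonic, 1 atm), above the separated molecules. The treatment of low modes after Grimme gives each vibration an entropy between that of a harmonic oscillator and that of a free rotor, the softer the vibration the closer to the rotor, while zero-point energy and enthalpy stay harmonic. With that treatment the calculation arrives at a 19.5 kcal/mol barrier at ωB97M-V/def2-TZVP//B3LYP-D3(BJ)/def2-SVP in the gas phase, in free energy (low modes after Grimme, 1 atm), above the separated molecules. The standard state is the remaining choice. On the new standard state the harmonic treatment yields a 17.0 kcal/mol barrier at ωB97M-V/def2-TZVP//B3LYP-D3(BJ)/def2-SVP in the gas phase, in free energy (harmonic, 1 M), above the separated molecules. The treatment of low modes on that standard state yields a 17.6 kcal/mol barrier at ωB97M-V/def2-TZVP//B3LYP-D3(BJ)/def2-SVP in the gas phase, in free energy (low modes after Grimme, 1 M), above the separated molecules.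

From where is the climb counted? The two partners can meet in a complex at the reactant end of the path, and that minimum is a starting point of its own. Counted from it, the step has a 12.8 kcal/mol barrier at ωB97M-V/def2-TZVP//B3LYP-D3(BJ)/def2-SVP in the gas phase, in electronic energy, above the complex of the two partners. The same zero gives a 13.1 kcal/mol barrier at ωB97M-V/def2-TZVP//B3LYP-D3(BJ)/def2-SVP in the gas phase, in free energy (low modes after Grimme, 1 M), above the complex of the two partners. Counted from the complex of the two partners the barrier in electronic energy at B3LYP-D3(BJ)/def2-SVP in the gas phase is 9.8 kcal/mol higher than counted from the separated molecules. The depth of the complex is no sharp number here: in a double-zeta basis close partners borrow each other's basis functions, and that lowers both the complex and the transition state by a few kcal/mol against the separated molecules.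

Where does the step lead? The step has a reaction energy of -23.8 kcal/mol at B3LYP-D3(BJ)/def2-SVP in the gas phase, in electronic energy, between the minima at the two ends of the path. The same path has a reaction energy of -31.4 kcal/mol at ωB97M-V/def2-TZVP//B3LYP-D3(BJ)/def2-SVP in the gas phase, in electronic energy, between the minima at the two ends of the path.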